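`CCO/[CH:5]=[CH:2]\[CH2:7][O:8][CH:9]=[CH2:6]`

The ring in which the bonds change has six atoms, C5, C2, C7, O8, C9 and C6, and at the transition state it has a chair shape. The starting material is an open-chain ether, `C=COC/C=C\OCC`, or with its atoms labelled, `CCO/[CH:5]=[CH:2]\[CH2:7][O:8][CH:9]=[CH2:6]`. All six ring atoms lie along its chain, in the order C6, C9, O8, C7, C2, C5. C6 is a bare methylene end, joined by a double bond to C9. C9 carries one hydrogen and is bonded to O8, which makes this end of the molecule a vinyl group on oxygen. O8 is bonded on its other side to C7, a methylene carbon. C7 is attached to C2, and C2 is joined by a double bond to C5. C5 carries one hydrogen and the ethoxy group, the one substituent on the six reacting atoms. As drawn, the ethoxy group and C7 stand on the same side of the double bond between C2 and C5.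

The two ends of the chain meet: the new bond C6-C5 forms, and O8-C7 breaks. In the same step C9-O8 rises to a double bond, C7-C2 rises to a double bond, C6-C9 drops to a single bond, and C2-C5 drops to a single bond. The whole change reads `CCO/[CH:5]=[CH:2]\[CH2:7][O:8][CH:9]=[CH2:6]>>CCO[C@@H:5]([CH2:6][CH:9]=[O:8])[CH:2]=[CH2:7]`.

The product, `[CH2:7]=[CH:2][C@H:5]([CH2:6][CH:9]=[O:8])OCC`, is an aldehyde. C9 is the aldehyde carbon and keeps its hydrogen, and O8 is now the carbonyl oxygen. C6 is a methylene link between C9 and C5. C5 still holds the ethoxy group and its hydrogen, and it is now bonded to C6 and C2, which makes it a stereocentre, drawn here as one hand. C2 and C7 form a new vinyl group on C5, with C7 as its methylene end.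

For this reaction's class there is a card, counted over 51 reactions that we computed ourselves; as drawn, each is a Claisen-type [3,3]-sigmatropic rearrangement of an allyl vinyl or allyl aryl ether, sulfide or amine, and each has a path that joins its two ends; all of them are computed here along the path that passes through a chair-shaped saddle point, start from a 6-substituted allyl vinyl ether, and vary in the (Z) group on the end carbon of the allyl part. Energies are electronic energies at ωB97M-V/def2-TZVP//B3LYP-D3(BJ)/def2-SVP in the gas phase; a barrier counts from the minimum at the reactant end of the path. On the card the middle eight tenths of the barriers run from 31.1 kcal/mol to 34.0 kcal/mol, around a median of 32.1 kcal/mol. As an estimate for a member left out, the median of the others has a mean absolute error of 1.0 kcal/mol; for 96% of the members it lies within two kcal/mol. Left out in its turn, this reaction is given 32.2 kcal/mol. Computed for this reaction itself, the barrier is 31.5 kcal/mol. Against the card's middle eight tenths this barrier lies inside the span. The estimate came out 0.7 kcal/mol too high, a miss about as large as the card's mean error of 1.0 kcal/mol. At the saddle point, for C6-C5 the card's middle eight tenths run from 2.35 Å to 2.44 Å, the card's estimate is 2.40 Å, the calculated length 2.45 Å; for O8-C7 the card's middle eight tenths run from 1.90 Å to 2.01 Å, the card's estimate is 1.96 Å, the calculated length 2.04 Å. By how far its bonds have changed, this is a central transition state.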